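Start with the ring of the substrate, `C[c:8]1[n:1][n:9][c:11](-c2ccc(C(=O)Nc3ccn(COC(CO)CO)c(=O)n3)cc2)[n:10][n:4]1`: C8 carries a methyl group, and C11, opposite it, carries an aryl ring with an amide in the para position. Each of these two carbons sits between two ring nitrogens. The methyl vinyl ether, `CO[CH:7]=[CH2:2]`, has its methoxy group on C7, and C2 is the bare methylene end. The product is drawn as `CO[C@H:7]1[C@@:8]2(C)[N:1]=[N:9][C@:11](c3ccc(C(=O)Nc4ccn(COC(CO)CO)c(=O)n4)cc3)([N:10]=[N:4]2)[CH2:2]1`.

Read left to right, the step is a cycloaddition of an alkene to a tetrazine, as far as the bicycle that still holds nitrogen.

Two bonds form, C11-C2 and C8-C7. In the drawn product, C2-C7 falls to a single bond, and so do C8-N1, C8-N4, N9-C11 and C11-N10. N1-N9 and N10-N4 each rise to a double bond.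

The forecaster was shown the structures, the changing bonds, the method and what was asked, but no number. The forecaster reasoned that the methoxy group pushed electron density onto C2. C2 should therefore run ahead and bond to C11. The forecaster thought that the aryl group could spread the charge building up in the ring. C7 should take on partial cationic character with help from the oxygen. The forecaster expected C7 to lag in closing onto C8. It judged that the methyl group would make C8 slightly less electrophilic.

For the barrier, the forecaster judged the ether to be only a moderate partner for a reactive ring. It reasoned that substitution on both ring carbons would add some cost. It expected the large substrate to bind the small ether through dispersion. That binding should be partly lost at the transition state, which would add to the barrier. The origin of both geometries and energies is the neural network potential OrbMol v2. The potential imitates ωB97M-V with def2-TZVPD. Energies and geometries both include a correction from a small network trained on similar steps at the potential's target DFT level.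

Now the geometry. The saddle point has lengths of 2.00 Å for C11-C2 and 2.20 Å for C8-C7. The guess of 2.03 Å for C11-C2 turned out 0.03 Å too long. Turning to C8-C7, the guess of 2.50 Å for C8-C7 ended up 0.30 Å too long.

How far have the bonds changed? The charges and the Wiberg bond orders come from GFN2-xTB. The new bonds show a C11-C2 bond order of 0.41 at the saddle and a C8-C7 bond order of 0.26. The ether's own carbon-carbon bond comes in with a C2-C7 bond order of 1.43. Around C11, the ring shows an N9-C11 bond order of 1.19 and a C11-N10 bond order of 1.17. Around C8, it shows a C8-N1 bond order of 1.24 and a C8-N4 bond order of 1.24. The two nitrogen-nitrogen bonds have an N1-N9 bond order of 1.54 and an N10-N4 bond order of 1.56. The finished bicycle has C11-C2 of length 1.55 Å at the product end of the path and C8-C7 at 1.56 Å at the product end of the path.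

That leaves the question of how high the step is. The measure is gas-phase electronic energy, from the two partners' complex. The calculation puts the step at a barrier that comes to 22.1 kcal/mol. The blind guess of 16.0 kcal/mol for the barrier proved 6.1 kcal/mol too low. For the step as a whole, the computed result is an energy of reaction of -10.3 kcal/mol between the path's two minima. The start is one located arrangement of the partners, in one conformer, which need not be the lowest.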